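`CSc1ccc([N:1]=[N+:8]=[N-:6])cc1.N#C/[CH:9]=[CH:4]/C#N`

How does this azide join this alkene, and how high is the climb on the way?

The bonds to be made are N1-C9 and N6-C4, as the reaction shows: `CSc1ccc([N:1]=[N+:8]=[N-:6])cc1.N#C/[CH:9]=[CH:4]/C#N>>CSc1ccc([N:1]2[N:8]=[N:6][C@H:4](C#N)[C@H:9]2C#N)cc1`. No bond is drawn as broken outright, but C9-C4 and N1-N8 each drop to a single bond.

Let us read the atoms off that drawing, slowly. N1 is the azide nitrogen that carries the benzene ring, and the methylthio group stands on the ring carbon opposite it. N8 is the middle nitrogen of the azide chain, and N6 is its terminal nitrogen. C9 and C4 are the two alkene carbons, and each of them bears one cyano group. The new bonds tie the two ends of the azide chain to the two alkene carbons, so N1, N8, N6, C4 and C9 end up joined in a ring. The product `CSc1ccc(N2N=N[C@H](C#N)[C@H]2C#N)cc1` holds a five-membered ring. As drawn, from left to right, this step is a 1,3-dipolar cycloaddition of an azide to an alkene.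

From the drawing alone, three things stay open for you: where the transition state lies on the way, how high it stands, and whether the two new bonds change together or one after the other. We will walk the path from the reactant end and take each of them as we reach it. For the numbers, one convention comes now. The level is B3LYP-D3(BJ)/def2-SVP in the gas phase and the energies are given in electronic energy, unless something else is named; a barrier is counted from the complex of the two partners. And one word on bonds: by bond order is meant the Wiberg bond order in the IAO basis, by charge the IAO charge.

Start with the two atom pairs that are to be bonded, N1 with C9 and N6 with C4: at 3% of the stretch of the path in which the bonds change the electronic energy at B3LYP-D3(BJ)/def2-SVP in the gas phase is 12.1 kcal/mol above the complex of the two partners, with N1-C9 at 2.50 Å (bond order 0.06), N6-C4 at 2.64 Å (0.05).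

Where does the transition state lie on this way? The transition state lies at 53% of the stretch of the path in which the bonds change. How high does it stand? The climb to it comes out as a 24.6 kcal/mol barrier in electronic energy above the complex of the two partners at B3LYP-D3(BJ)/def2-SVP in the gas phase. Beside that barrier stands a 26.7 kcal/mol barrier in electronic energy above the complex of the two partners at ωB97M-V/def2-TZVP//B3LYP-D3(BJ)/def2-SVP in the gas phase.

How far have the bond changes come at that point? Judged by how far the bond changes have come at the transition state, 42% on average (under 40% early, over 60% late), the transition state is central; the per cent of the stretch says where it lies on the way, which is another measure.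

Do the two new bonds change together or one after the other? Along the path N6-C4 and N1-C9 change together. The path has a single stage. Each bond can be placed on the way by itself: N6-C4 reaches half of its change at 58% of the stretch of the path in which the bonds change, and N1-C9 reaches half of its change at 59% of that stretch. And at the transition state itself, which of N6-C4 and N1-C9 has come further? At the transition state, N6-C4 and N1-C9 are about equally far along.

Now look again at N1-C9 and N6-C4: at 99% of the stretch of the path in which the bonds change the electronic energy at B3LYP-D3(BJ)/def2-SVP in the gas phase is 1.9 kcal/mol above the complex of the two partners, with N1-C9 at 1.54 Å (bond order 0.90), N6-C4 at 1.58 Å (0.91). The point at 99% of that stretch is not the path's end: its energy stands 6.1 kcal/mol above the minimum at the product end of the path. For the whole step the calculation gives a -4.2 kcal/mol reaction energy in electronic energy between the minima at the two ends of the path at B3LYP-D3(BJ)/def2-SVP in the gas phase. On the same geometries the more reliable ωB97M-V/def2-TZVP gives this step a reaction energy of -11.7 kcal/mol.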